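How high is the barrier for this ylide to give up its sulfide, and what should I allow for on a next step of the same class?

The bonds to make and break can be read from `COc1cccc([CH2:8][CH2:5][S@+:3](C)[CH2-:6])c1>>C[S:3][CH3:6].COc1cccc([CH:8]=[CH2:5])c1`: H8-C6 forms, while H8-C8 and C5-S3 break. As drawn, from left to right, this step is an alpha',beta elimination of a free sulfonium ylide over five centres, the ylide carbon taking the beta hydrogen, giving an alkene and a sulfide. The reactant, `[CH2-:6][S@@+:3](C)[CH2:5][CH2:8]c1cccc(OC)c1`, has its sulfonium centre at S3, which bears the formal positive charge and three carbons: a methyl group, the methylene C6 with the formal negative charge, and the methylene C5 of a two-carbon chain. The other carbon of that chain, C8, carries H8, a second hydrogen and a benzene ring, and the ring has a methoxy group meta to C8. H8 therefore starts on the carbon next to C5, and C6 receives it while still attached to S3. Two products are drawn. In `C[S:3][CH3:6]`, dimethyl sulfide, C6 is a neutral methyl group bearing the former H8, and S3 is a neutral sulfur with two bonds to carbon. In `[CH2:5]=[CH:8]c1cccc(OC)c1`, C8-C5 rises to a double bond, with C5 a terminal methylene and C8 bearing one hydrogen and the ring.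

Counted from the reactant at its lowest located minimum: electronic energies, gas phase, geometries from B3LYP-D3(BJ)/def2-SVP throughout. This step's barrier is 9.5 kcal/mol at B3LYP-D3(BJ)/def2-SVP and 13.0 kcal/mol at B3LYP-D3(BJ)/def2-TZVP: it moves by +3.5 kcal/mol. The median move among 62 steps of its class computed alike is +3.5 kcal/mol; between +3.1 kcal/mol and +4.0 kcal/mol fall eight of ten moves: this step lies inside that span. The barrier at B3LYP-D3(BJ)/def2-TZVP of a next step computed alike is estimated by its barrier at B3LYP-D3(BJ)/def2-SVP with the class's median added, give or take 0.5 kcal/mol: in eight of ten cases or more a counted step stayed within the allowance. With nothing added this step's barriers at B3LYP-D3(BJ)/def2-SVP and at B3LYP-D3(BJ)/def2-TZVP lie 3.5 kcal/mol apart; the class's median added gives a sum of 13.0 kcal/mol, 0.0 kcal/mol away: within the allowance. This step belongs to the 62 steps counted.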